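In `[H]/N=[C:8](\[C:6](=C)C)[CH2:3][CH:7]=O` the imine carbon C8 carries three groups: a double-bonded nitrogen that bears one hydrogen, the isopropenyl carbon C6, and the methylene carbon C3. C6 holds a methyl group and a terminal methylene. Next to C3 stands the aldehyde carbon C7, with its oxygen and its one hydrogen. The step as drawn is `[H]/N=[C:8](\[C:6](=C)C)[CH2:3][CH:7]=O>>N=[C:8]=[CH2:3].C=[C:6](C)[CH:7]=O`. The steps of its class are taken from two public data sets and computed anew: those in which the same pattern of bonds between the same elements forms, breaks and changes in order.

One molecule goes in and two come out, and the four reacting atoms, C3, C6, C7 and C8, are all carbon. The nitrogen with its hydrogen, the aldehyde oxygen, the methyl group and the terminal methylene keep their bonds as drawn. The change lies in the carbon chain that links C6, C8, C3 and C7. Two carbon-carbon bonds break and one forms. The aldehyde group parts from C3 as the C3-C7 bond breaks, and it is attached to C6 through the new C6-C7 bond. The isopropenyl group parts from C8 as the C8-C6 bond breaks. C3-C8 rises to a double bond. At the saddle point C3, C6, C7 and C8 form a ring of four atoms.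

One product is the ketenimine `[CH2:3]=[C:8]=N`: C8 now bears the nitrogen and C3 alone, with a double bond to each, and C3 bears two hydrogens. The other is the unsaturated aldehyde `C=[C:6](C)[CH:7]=O`, in which C6 now bears the aldehyde carbon C7.

Geometries from B3LYP-D3(BJ)/def2-SVP; on them electronic energies in the gas phase, barriers from the minimum at the reactant end of the path. At M06-2X/def2-TZVP this step's barrier is 83.5 kcal/mol, at ωB97M-V/def2-TZVP 84.8 kcal/mol: a move by +1.3 kcal/mol. Among the 413 steps of its class computed alike the median move is +0.6 kcal/mol; between -0.9 kcal/mol and +1.7 kcal/mol lie eight of ten: this step lies inside that span. What to allow for on a next step of this class computed alike: 1.5 kcal/mol around the barrier at M06-2X/def2-TZVP with the class's median added, as in eight of ten or more of these steps. On this step itself 83.5 kcal/mol with the median added gives 84.1 kcal/mol, 0.7 kcal/mol from the 84.8 kcal/mol at ωB97M-V/def2-TZVP: within that allowance; taken as it is, the barrier at M06-2X/def2-TZVP misses that at ωB97M-V/def2-TZVP by 1.3 kcal/mol; this step is itself among the 413 steps counted.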